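Start with the two molecules as drawn. The azide `[N-:1]=[N+:8]=[N:5]c1cccc(F)c1` hangs on a benzene ring that also carries a fluorine, and the ring is attached at N5; N8 is the middle nitrogen with the formal positive charge, and N1 is the free end with the formal negative charge. The alkyne `C[C:3]#[C:9]Br` has a methyl group on C3 and a bromine on C9. With labels the whole step is `Fc1cccc([N:5]=[N+:8]=[N-:1])c1.C[C:3]#[C:9]Br>>C[c:3]1[n:5](-c2cccc(F)c2)[n:8][n:1][c:9]1Br`.

In the product `C[c:3]1[c:9](Br)[n:1][n:8][n:5]1-c1cccc(F)c1` a five-membered ring has closed. N5-C3 forms, so the nitrogen that bears the fluorophenyl group ends up next to the carbon that bears the methyl group. N1-C9 forms as well, which puts the bromine beside the nitrogen at the free end of the azide. The triple bond C3-C9 drops to a double bond in the ring.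

The saddle point and the minima on both sides were optimised at B3LYP-D3(BJ)/def2-SVP, and every other level named below is a single point on those structures. How high is the barrier at the level of the optimisation? What does each of the other levels give for it, and for the energy of the reaction?

One note on conventions comes before the energies: what follows is electronic energy at B3LYP-D3(BJ)/def2-SVP in the gas phase wherever nothing else is named, with each barrier counted from the separated molecules. For the climb to the saddle point, with the saddle point and the minima on both sides kept as optimised at B3LYP-D3(BJ)/def2-SVP, the barrier in electronic energy above the separated molecules in the gas phase comes to 16.2 kcal/mol at B3LYP-D3(BJ)/def2-SVP, 14.1 kcal/mol at B3LYP-D3(BJ)/6-31G(d), 19.0 kcal/mol at B3LYP-D3(BJ)/def2-TZVP, 16.9 kcal/mol at PBE0-D3(BJ)/def2-SVP, 21.6 kcal/mol at ωB97M-V/def2-TZVP and 24.0 kcal/mol at ωB97X-D/def2-TZVP.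

Now the other side of the step, the ring once it is closed. The optimisation level yields a reaction energy in electronic energy between the separate, relaxed molecules of the two sides at B3LYP-D3(BJ)/def2-SVP in the gas phase that comes to -72.0 kcal/mol. A single point with another basis set gives a reaction energy in electronic energy between the separate, relaxed molecules of the two sides at B3LYP-D3(BJ)/6-31G(d)//B3LYP-D3(BJ)/def2-SVP in the gas phase that comes to -75.0 kcal/mol. Next in line is a reaction energy in electronic energy between the separate, relaxed molecules of the two sides at B3LYP-D3(BJ)/def2-TZVP//B3LYP-D3(BJ)/def2-SVP in the gas phase that comes to -65.5 kcal/mol. Then comes a reaction energy in electronic energy between the separate, relaxed molecules of the two sides at PBE0-D3(BJ)/def2-SVP//B3LYP-D3(BJ)/def2-SVP in the gas phase that comes to -80.3 kcal/mol. The two remaining levels give a reaction energy in electronic energy between the separate, relaxed molecules of the two sides at ωB97M-V/def2-TZVP//B3LYP-D3(BJ)/def2-SVP in the gas phase that comes to -73.8 kcal/mol and a reaction energy in electronic energy between the separate, relaxed molecules of the two sides at ωB97X-D/def2-TZVP//B3LYP-D3(BJ)/def2-SVP in the gas phase that comes to -71.9 kcal/mol.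

What is left is the distance of each barrier from that of the optimisation level, in the same order. To begin, going from B3LYP-D3(BJ)/def2-SVP to B3LYP-D3(BJ)/6-31G(d)//B3LYP-D3(BJ)/def2-SVP, in electronic energy in the gas phase, lowers the barrier, counted from the separated molecules, by 2.1 kcal/mol. Next, going from B3LYP-D3(BJ)/def2-SVP to B3LYP-D3(BJ)/def2-TZVP//B3LYP-D3(BJ)/def2-SVP, in electronic energy in the gas phase, raises the barrier, counted from the separated molecules, by 2.8 kcal/mol. Then, going from B3LYP-D3(BJ)/def2-SVP to PBE0-D3(BJ)/def2-SVP//B3LYP-D3(BJ)/def2-SVP, in electronic energy in the gas phase, moves the barrier, counted from the separated molecules, by 0.7 kcal/mol, which counts as about the same. After that, going from B3LYP-D3(BJ)/def2-SVP to ωB97M-V/def2-TZVP//B3LYP-D3(BJ)/def2-SVP, in electronic energy in the gas phase, raises the barrier, counted from the separated molecules, by 5.4 kcal/mol. Finally, going from B3LYP-D3(BJ)/def2-SVP to ωB97X-D/def2-TZVP//B3LYP-D3(BJ)/def2-SVP, in electronic energy in the gas phase, raises the barrier, counted from the separated molecules, by 7.8 kcal/mol.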